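Bonds to make and break, by label, in `CC(N)([C:8](C)=[O:3])[CH2:4][OH:1]>>CC(N)([CH:8](C)[OH:3])[CH:4]=[O:1]`: C8-H4 and O3-H1 form, C4-H4 and O1-H1 break. The steps classed with this one are steps that start from one molecule, taken from two public data sets and computed anew; they share one pattern of bonds with it: a carbon-hydrogen bond forms, a hydrogen-oxygen bond forms, a carbon-hydrogen bond breaks, a hydrogen-oxygen bond breaks, a carbon-oxygen single bond becomes a double bond and a carbon-oxygen double bond becomes a single bond. The class takes in which changing bonds share an atom and leaves out all else in a structure; in size the members go up to 10 non-hydrogen atoms. The reactant is an open-chain amino alcohol that is also a ketone. Its centre is an unlabelled carbon with four different groups on it: an amino group, a methyl group, C8 and C4. C8 is the ketone carbon, bearing a methyl group and the doubly bonded O3. C4 is a methylene carbon: it bears H4, a second hydrogen and the hydroxyl oxygen O1, and O1 bears H1. C4 and C8 have no bond to each other; the unlabelled carbon links them. Each hydrogen crosses between the two oxygen-bearing ends: H4 from carbon to carbon, H1 from oxygen to oxygen. In the same step C4-O1 rises to a double bond and C8-O3 drops to a single bond. At the saddle point the reacting atoms form a ring of six atoms. The product is an aldehyde and a secondary alcohol: C4 is now an aldehyde carbon with O1 as its carbonyl oxygen, and C8 now bears the former H4 and the hydroxyl group of O3 and the former H1. Barriers from the minimum at the reactant end of the path, in electronic energy, in the gas phase, on geometries optimised at B3LYP-D3(BJ)/def2-SVP. At M06-2X/def2-TZVP this step's barrier is 56.9 kcal/mol, at ωB97M-V/def2-TZVP 56.5 kcal/mol: a move by -0.4 kcal/mol. Over 80 steps of the class, computed alike, that change has a median of -0.9 kcal/mol; its middle eight tenths run from -1.5 kcal/mol to -0.3 kcal/mol: this step lies inside that span. For a next step computed alike expect the barrier at ωB97M-V/def2-TZVP within 0.6 kcal/mol of its barrier at M06-2X/def2-TZVP plus the class's median: the sum lay that near in eight of ten or more of the steps counted. If nothing is added, this step's barrier at M06-2X/def2-TZVP is 0.4 kcal/mol off the one at ωB97M-V/def2-TZVP; once the median is added the distance is 0.5 kcal/mol (the sum: 56.0 kcal/mol): within the allowance; on this step the median added makes the miss larger, not smaller. The 80 steps counted include this step.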